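`Fc1c(F)c(F)c(/[C:9]([CH3:8])=[CH:3]/[CH:6]=[O:7])c(F)c1F`

The bonds that have to change are H8-O7 and H8-C8. I write the step out in full: `Fc1c(F)c(F)c(/[C:9]([CH3:8])=[CH:3]/[CH:6]=[O:7])c(F)c1F>>Fc1c(F)c(F)c([C:9](=[CH2:8])/[CH:3]=[CH:6]\[OH:7])c(F)c1F`.

H8-O7 forms. H8-C8 breaks. I read the reactant along its chain. C8 is a methyl carbon on C9 and carries three hydrogens, H8 among them. C9 also bears a ring with five fluorines, and that ring is drawn alike on both sides. C9 is double-bonded to C3, C3 is joined to C6, and C6 is the carbonyl carbon, double-bonded to O7. In the product, O7 carries the former H8 and C8 keeps two hydrogens. The drawing then fixes the rest of the bonds. C8-C9 rises to a double bond. C9-C3 drops to a single bond. C3-C6 rises to a double bond. C6-O7 drops to a single bond.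

The step drawn here, read from left to right, is a [1,5] sigmatropic shift of hydrogen from a methyl group, cis to the carbonyl group, to the oxygen of an enone or enal, giving a dienol.

I now need the geometries. The saddle point and the minima on both sides were optimised at B3LYP-D3(BJ)/def2-SVP. Every other level here is a single point on those structures. Three questions stay open. What does each other level do to the barrier? How high is the barrier at each level? What reaction energy does each level give?

I fix the convention now. Unless something else is named, an energy here is an electronic energy at B3LYP-D3(BJ)/def2-SVP in the gas phase and a barrier is counted from the reactant at its lowest located minimum.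

I take the shifts one level at a time, and I start with the name closest to the geometry's own level. Set against B3LYP-D3(BJ)/def2-SVP, B3LYP/6-31G(d)//B3LYP-D3(BJ)/def2-SVP raises the barrier, counted from the reactant at its lowest located minimum, by 3.9 kcal/mol; both barriers are in electronic energy in the gas phase. I write that down and move to the next name. Set against B3LYP-D3(BJ)/def2-SVP, M06-2X/6-311+G(d,p)//B3LYP-D3(BJ)/def2-SVP raises the barrier, counted from the reactant at its lowest located minimum, by 2.8 kcal/mol; both barriers are in electronic energy in the gas phase. One level remains. Set against B3LYP-D3(BJ)/def2-SVP, ωB97X-D/def2-SVP//B3LYP-D3(BJ)/def2-SVP raises the barrier, counted from the reactant at its lowest located minimum, by 2.0 kcal/mol; both barriers are in electronic energy in the gas phase.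

That settles the first question. Now I want the barriers themselves, beginning with the geometry's own level and keeping the same order after it. For H8 passing from C8 to O7, the barrier in electronic energy above the reactant at its lowest located minimum in the gas phase, always with the saddle point and the minima on both sides as optimised at B3LYP-D3(BJ)/def2-SVP, comes to 27.0 kcal/mol at B3LYP-D3(BJ)/def2-SVP, 30.9 kcal/mol at B3LYP/6-31G(d), 29.8 kcal/mol at M06-2X/6-311+G(d,p) and 29.0 kcal/mol at ωB97X-D/def2-SVP.

The last question concerns the two ends of the path, the reactant and the product. I begin with a reaction energy of 9.9 kcal/mol at B3LYP-D3(BJ)/def2-SVP in the gas phase, in electronic energy, between the reactant and the product, each at its lowest located minimum. Then I write down a reaction energy of 14.4 kcal/mol at B3LYP/6-31G(d)//B3LYP-D3(BJ)/def2-SVP in the gas phase, in electronic energy, between the reactant and the product, each at its lowest located minimum. The next value is a reaction energy of 7.0 kcal/mol at M06-2X/6-311+G(d,p)//B3LYP-D3(BJ)/def2-SVP in the gas phase, in electronic energy, between the reactant and the product, each at its lowest located minimum. I close with a reaction energy of 9.8 kcal/mol at ωB97X-D/def2-SVP//B3LYP-D3(BJ)/def2-SVP in the gas phase, in electronic energy, between the reactant and the product, each at its lowest located minimum.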